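Begin at the reactant end of the path, with the one thing that needs no trust, the drawing: `CC(C)(C)Oc1ccc(-[c:3]2[n:6][s:8][c:7](=O)[o:9]2)s1>>CC(C)(C)Oc1ccc([C:3]#[N+:6][S-:8])s1.O=[C:7]=[O:9]`.

The step drawn here, read from left to right, is a loss of carbon dioxide from a 1,3,4-oxathiazol-2-one to a nitrile sulfide.

Read the left side atom by atom. A five-membered ring holds C3, N6, S8, C7 and O9. C3 is bonded to N6 and to O9, and it carries the second ring, a thiophene with a tert-butoxy group on the other carbon next to its sulfur. S8 stands between N6 and C7. C7 carries an exocyclic oxygen, drawn as a carbonyl, and closes the ring through O9.

Now the right side, where two molecules stand. In one, C3 and N6 are joined by a triple bond, N6 has a positive formal charge, and S8, at the end of the chain, has a negative one. The other is carbon dioxide, which holds C7 and O9. Compare the two sides and two bonds must break: C3-O9 and S8-C7. The thiophene and the tert-butoxy group are drawn alike on both sides of the arrow.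

That much the drawing grants. How the atoms travel from one side to the other it does not say, and for that the calculation must be asked. Unless something else is named, an energy here is an electronic energy at B3LYP-D3(BJ)/def2-SVP in the gas phase, and a barrier is counted from the minimum at the reactant end of the path. By bond order is meant the Wiberg bond order in the IAO basis, by charge the IAO charge.

Start with the two bonds that must go. Partway along, how long are C3-O9 and S8-C7, and what bond order do they keep? 24% into the stretch of the path in which the bonds change, the electronic energy at B3LYP-D3(BJ)/def2-SVP in the gas phase stands at 26.1 kcal/mol above the minimum at the reactant end of the path; C3-O9 is 1.77 Å long (bond order 0.61), S8-C7 is 1.97 Å long (0.80).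

Do C3-O9 and S8-C7 break together, or does one of them trail? Along the path S8-C7 lags behind C3-O9.

Where along the stretch does each reach the midpoint of its change? C3-O9 reaches half of its change at 30% of the stretch of the path in which the bonds change, and S8-C7 reaches half of its change at 50% of that stretch.

And the saddle point itself: where does it lie? The transition state lies at 46% of that stretch.

Which of the two bonds has got further by then? At the transition state, C3-O9 is further along than S8-C7.

How far have the pair come, judged by bond order? The two breaking bonds have made 60% of their change in bond order at the transition state, on average: by that measure (under 40% early, over 60% late) it is central; where it lies on the way, in per cent of the stretch, is another measure.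

How high does the path stand there? The calculation finds a 33.2 kcal/mol barrier in electronic energy above the minimum at the reactant end of the path at B3LYP-D3(BJ)/def2-SVP in the gas phase. Beside it stands a 40.6 kcal/mol barrier in electronic energy above the minimum at the reactant end of the path at ωB97M-V/def2-TZVP//B3LYP-D3(BJ)/def2-SVP in the gas phase.

What is left of C3-O9 and S8-C7 on the far side of the saddle point? 97% into the stretch of the path in which the bonds change, the electronic energy at B3LYP-D3(BJ)/def2-SVP in the gas phase stands at 18.8 kcal/mol above the minimum at the reactant end of the path; C3-O9 is 2.51 Å long (bond order 0.02), S8-C7 is 2.68 Å long (0.11).

The point at 97% of that stretch is not the path's end: its energy stands 10.9 kcal/mol above the minimum at the product end of the path. The step carries a reaction energy of 7.9 kcal/mol in electronic energy between the minima at the two ends of the path at B3LYP-D3(BJ)/def2-SVP in the gas phase. On the same geometries the more reliable ωB97M-V/def2-TZVP gives this step a reaction energy of +17.7 kcal/mol.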